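In the sulfine `CCC/[C:4](C)=[S+:5]/[O-:6]`, C4 carries a propyl group and a methyl group and stands in a double bond to S5; S5 bears the formal positive charge, and O6, bound to S5 alone, bears the formal negative charge. The partner is methyl acrylate, `COC(=O)[CH:9]=[CH2:1]`: C9 carries the methyl ester group and one hydrogen, and C1 is the methylene end of the carbon-carbon double bond. The atoms C4, S5 and O6 make a chain of three, with C4 and O6 at its ends, and C9 and C1 make a pair. Two ends meet two ends, and two pairings can be drawn; this step joins C4 to C9 and O6 to C1, which places the ester-bearing carbon next to C4 and the methylene carbon next to O6. The product is `CCC[C@@:4]1(C)[S:5][O:6][CH2:1][C@@H:9]1C(=O)OC`. Its five-membered ring runs from C4 through S5, O6 and C1 to C9 and back to C4. C4 now holds the propyl group, the methyl group, S5 and C9, and it carries no hydrogen; C9 holds the ester group, one hydrogen, C4 and C1. Both are drawn as stereocentres with a defined configuration. C1 keeps its two hydrogens and lies between O6 and C9, S5 keeps its two neighbours, and the product is drawn with no formal charges. No hydrogen moves in this step, and the propyl, methyl and ester groups stay intact. C4-C9 and O6-C1 form in the same step, through a single saddle point at which the reacting atoms form a ring of five atoms. That saddle point is the exo one, with the ester carbonyl group s-trans to the reacting C9-C1 double bond. Each number in a solvent rests on single points at the gas-phase geometries, in electronic energy at B3LYP-D3(BJ)/def2-SVP, and is set against the gas phase; the barrier is counted from the complex of the two partners; up to 0.5 kcal/mol counts as about the same. For this step the calculation gives a barrier of 17.0 kcal/mol in the gas phase. In acetonitrile the conductor-like model raises the barrier by 1.4 kcal/mol and SMD raises it by 1.1 kcal/mol. In toluene the conductor-like model raises the barrier by 0.8 kcal/mol and SMD raises it by 0.6 kcal/mol. In the conductor-like model the barrier comes out 0.6 kcal/mol higher in acetonitrile than in toluene. The charges are IAO charges. The labelled atoms are C4, S5 and O6 of the sulfine and C9 and C1 of methyl acrylate: C4-C9 and O6-C1 form, C4-S5 drops to a single bond, C9-C1 drops to a single bond, and S5-O6 is drawn single on both sides. Signs aside, the labelled atoms bear 0.51 e less charge at the transition state than at the reactant end of the path. Take 100 steps computed alike whose labelled atoms bear over 0.10 e less charge, signs aside, at the transition state: acetonitrile in the conductor-like model lowers the barrier in 31 of them, leaves it about the same in 35 and raises it in 34; this step is among the 34 with the higher barrier; in SMD acetonitrile raises this step's barrier. Oxidised sulfur needs a larger basis than def2-SVP. With the geometries unchanged, a better level, ωB97M-V/def2-TZVP, gives this step a gas-phase barrier of 25.4 kcal/mol.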